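What barrier does this step have, and what margin should I keep on a further step of its kind?

Start with the ring of reacting atoms at the saddle point of `C[CH-:6]/[NH+:3]=[CH:1]/N.O[CH3:8]>>C[CH:6]([NH:3][CH2:1]N)[CH2:8]O`: five atoms, C6, N3, C1, H8 and C8. A carbon-carbon bond forms, a carbon-hydrogen bond forms, a carbon-hydrogen bond breaks and a carbon-nitrogen double bond becomes a single bond: this pattern the step shares with the other members of its class, steps that start from two molecules, all from a public data set, all recomputed at one level. The sorting looks at the changing bonds and at which of them share an atom, at nothing beyond in the molecules; the members hold up to 10 non-hydrogen atoms.

The first molecule is an open chain. C6 carries the formal negative charge, a methyl group and one hydrogen, and it is singly bonded to N3. N3 carries the formal positive charge and one hydrogen, and it is doubly bonded to C1. C1 bears one hydrogen and an amino group. The second molecule is methanol: C8 bears a hydroxyl group, H8 and two further hydrogens. C6 and C1, the two ends of the stretch with N3 between them, take up the new bonds: C6-C8 forms and C1-H8 forms, while C8-H8 breaks. C1-N3 drops to a single bond. The product `C[CH:6]([CH2:8]O)[NH:3][CH2:1]N` carries no formal charge: C6 now bears the hydroxymethyl group through C8, and C1 now bears two hydrogens, the former H8 among them.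

The two barriers are taken from the separated molecules; one level serves throughout, B3LYP-D3(BJ)/def2-SVP in the gas phase, for geometries and harmonic frequencies too; in this class two molecules meet at the saddle point. At absolute zero the vibrations still hold energy, the zero-point energy; its change up to the saddle point corrects the electronic barrier. For this step the calculation gives 27.8 kcal/mol in electronic energy and 26.6 kcal/mol with zero-point energy: its correction is -1.2 kcal/mol. In the 64 steps counted for this class the median correction is -0.9 kcal/mol, four in five from -1.6 kcal/mol to -0.2 kcal/mol; this step's correction lies inside that range. The rule to carry over: electronic barrier less 0.9 kcal/mol gives the barrier with zero-point energy, within 0.7 kcal/mol for at least four in five counted steps. Tried on this step: 27.8 kcal/mol with 0.9 kcal/mol taken off comes to 26.9 kcal/mol; the calculation gives 26.6 kcal/mol: 0.3 kcal/mol off, inside the margin.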